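How high is the barrier when a gold-held alkyne meets the amine next door? The drawing reads `[Au+:7]<-1(<-[P:1](C)(c2ccccc2)C)<-[C:5](#[C:6]1c1cccc(-c2[o:3]c(nn2)-c2c(O)c(ccc2)C)c1[NH2:4])C>>[Au:7](<-[P:1](C)(c1ccccc1)C)[C:6]1=[C:5](C)[NH2+:4]c2c(-c3nnc([o:3]3)-c3c(O)c(ccc3)C)cccc12`. The step is the closure of a five-membered ring by a neighbouring heteroatom on a gold-bound alkyne. Au7 holds the alkyne C5-C6 side-on, C5 carries a methyl group, and C6 sits on an aryl ring. The ligands on Au7 at the start include dimethylphenylphosphine. On that aryl ring, N4 stands on the carbon beside the alkyne, with H4 among its hydrogens, and the carbon on its other side holds an oxadiazole that contains O3. That oxadiazole leads on to a phenol ring with a methyl group. The neural network potential OrbMol v2 supplied the structures and energies. By the drawing, C5-N4 forms while Au7-C5 breaks. At the end, Au7 holds P1 and C6, and N4 keeps H4 as an ammonium centre. This is a single step of the cycle, from a complex taken as already formed. The system holds one positive charge in all, and the counterion was left out.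

The forecaster had the structures, the type of step, the method and a remark on the start, but no number. The forecaster pictured the cationic gold holding the alkyne side-on, and took the phosphine as a fairly strong donor that tempered the metal's pull on electrons while leaving the alkyne well activated. N4 had to reach C5 across the triple bond, and the forecaster put much of the barrier on bending the alkyne substituents and slipping the metal toward C6. The forecaster judged the aniline nitrogen a modest nucleophile, its lone pair shared with the ring and the neighbouring oxadiazole drawing electrons away, and reasoned that the methyl on C5 helped carry positive charge at the cost of slight crowding. A hydrogen bond from the nitrogen's hydrogen to the heterocycle seemed to steady the start, and part of it had to go as N4 pyramidalised. The product gained a strong carbon-nitrogen bond and a strong gold-vinyl bond, yet it held a localised ammonium charge with no base to take the proton and had lost the nitrogen's conjugation with the ring, which limited the drive downhill. From that modest drive the forecaster placed the saddle point early to central, with the metal sliding onto C6.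

OrbMol v2 aims to copy ωB97M-V/def2-TZVPD; a small network taught at this level on similar steps corrected its electronic energies. Zero-point energy is left out of the electronic energies. Barriers count from the starting form, in gas-phase electronic energy. The step passes through a saddle point 14.3 kcal/mol above the start. A single starting conformer lies behind the barrier. The guess of 14.0 kcal/mol for the barrier came out 0.3 kcal/mol too low. The step ends 11.4 kcal/mol below its start, and that leaves an activation barrier of 25.7 kcal/mol for the way back. On the end minus the start the forecaster named -10.0 kcal/mol, which is 1.4 kcal/mol too high.

The new bond comes first. C5-N4 runs from 2.33 Å at the transition state to 1.50 Å at the end. For C5-N4 at the transition state the forecast was 2.05 Å, 0.28 Å too short. The gold then lets go of C5. Au7-C5 is 2.28 Å at the start, 2.70 Å in the transition state and 3.06 Å at the end. The guess for Au7-C5 in the transition structure, 2.60 Å, turned out 0.10 Å too short. Gold settles onto its carbon: Au7-C6 runs from 2.31 Å at the start to 2.11 Å at the transition state and to 2.06 Å at the end. The alkyne turns into an alkene: C6-C5 passes from 1.23 Å through 1.26 Å in the transition structure to 1.34 Å, and at the saddle point the angle Au7-C6-C5 comes to 104°; it is 73° at the start and 127° at the end. The angle P1-Au7-C6 is 176° at the transition state and 179° at the end, and Au7-P1 reads 2.30 Å at the saddle, against 2.29 Å at the start and 2.31 Å at the end. For the heterocycle contact the forecaster raised, H4···O3 runs from 2.0 Å at the start to 2.1 Å at the saddle point and to 2.3 Å at the end.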